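`C=[C:4](/[N:9]=[C:8](/C)N)[N:2](C)C`

On C4 of the reactant sit a methylene end and a dimethylamino group, and on C8 a methyl group and an amino group, with N9 bridging the two carbons: `C=[C:4](/[N:9]=[C:8](/C)N)[N:2](C)C>>C=[C:4]=[N:9][C:8](C)(N)[N:2](C)C`. What changes in this step is this: a carbon-nitrogen bond forms, a carbon-nitrogen bond breaks, a carbon-nitrogen single bond becomes a double bond and a carbon-nitrogen double bond becomes a single bond; the class of this step holds steps that start from one molecule, taken from a public data set and computed anew, that share one pattern of such changes with it. Membership goes by the changing bonds and by which of them share an atom, not by what else the molecule bears; the largest member has 10 non-hydrogen atoms. The reactant is a single open-chain molecule without formal charges. C4 is an alkene carbon, double-bonded to its methylene end and single-bonded to N2 and N9. N2 bears two methyl groups and no hydrogen, and with the alkene it is an enamine unit. C8, N9 and the amino group make up an amidine unit, in which N9 bears no hydrogen and is joined to C4 by a single bond. The dimethylamino group passes from C4 to C8 across N9. N2-C8 forms and N2-C4 breaks in the same step, while C8-N9 drops to a single bond and C4-N9 rises to a double bond. At the saddle point N2, C4, N9 and C8 form a ring of four atoms. New in the product is a ketenimine unit: C4 bears two double bonds, one to its methylene end and one to N9, and C8 is a carbon with four single bonds, to N2, N9, its methyl group and its amino group. Counted from the minimum at the reactant end of the path: electronic energies, gas phase, geometries from B3LYP-D3(BJ)/def2-SVP throughout. This step's barrier is 60.0 kcal/mol at B3LYP/def2-SVP and 57.4 kcal/mol at B3LYP-D3(BJ)/def2-SVP: it moves by -2.6 kcal/mol. In its class, 116 steps computed alike, the same change comes to -0.7 kcal/mol in the median and to between -2.3 kcal/mol and 0.0 kcal/mol in eight of ten: this step lies under the lower end of that span. The class's median move, -0.7 kcal/mol, is smaller than the allowance, so it is the allowance that counts; what carries over to a next step computed alike is the barrier at B3LYP/def2-SVP plus the class's median, with an allowance of 1.6 kcal/mol, as an estimate of the barrier at B3LYP-D3(BJ)/def2-SVP: eight of ten or more of the counted steps lay inside. This step's own barriers, 60.0 kcal/mol at B3LYP/def2-SVP and 57.4 kcal/mol at B3LYP-D3(BJ)/def2-SVP, differ by 2.6 kcal/mol; once the median is added the distance is 1.9 kcal/mol (the sum: 59.3 kcal/mol): outside the allowance. This step is one of the 116 steps counted.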